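Which bonds have to be made and broken in this step, `CC(=O)[N-:9][N+:1](C)=[CH2:4].FC(F)(F)[C:5]#[CH:2]>>CC(=O)[N:9]1[N:1](C)[CH2:4][C:5](C(F)(F)F)=[CH:2]1`, and how high is its barrier?

The step drawn here, read from left to right, is a 1,3-dipolar cycloaddition of an azomethine imine to an alkyne. Two bonds have to be made, C4-C5 and N9-C2, and neither molecule loses a bond outright. Look at the azomethine imine: N1 carries the positive charge, a methyl group and a double bond to the methylene carbon C4, while its neighbour N9 carries the negative charge and an acetyl group. The alkyne is a terminal one: C5 bears the trifluoromethyl group and C2 bears a hydrogen. As the new bonds form, C4-N1 drops to a single bond and C5-C2 drops to a double bond. The product has a new five-membered ring of N9, N1, C4, C5 and C2, in which neither nitrogen carries a formal charge. C4 is now a ring methylene bonded to N1 and C5, and C5, with its trifluoromethyl group, is double-bonded to C2, which holds its hydrogen and the bond to N9.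

Geometries from B3LYP-D3(BJ)/def2-SVP; on them electronic energies in the gas phase, barriers from the separated molecules. The barrier of this step: 7.3 kcal/mol at M06-2X/def2-TZVP; 6.9 kcal/mol at ωB97M-V/def2-TZVP; the move, -0.4 kcal/mol. The class's own record, 54 steps computed alike: a median move of -0.8 kcal/mol, eight of ten from -1.3 kcal/mol to -0.4 kcal/mol: this step lies at the upper edge of that span. What carries over to a next step computed alike is the barrier at M06-2X/def2-TZVP plus the class's median, with an allowance of 0.5 kcal/mol, as an estimate of the barrier at ωB97M-V/def2-TZVP: the sum lay that near in eight of ten or more of the steps counted. With nothing added this step's barriers at M06-2X/def2-TZVP and at ωB97M-V/def2-TZVP lie 0.4 kcal/mol apart; once the median is added the distance is 0.4 kcal/mol (the sum: 6.5 kcal/mol): within the allowance. The 54 steps counted include this step.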